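A: On seeing the structures, the forecaster thought of a sigmatropic shift that would turn an imidate into an amide.

B: What exactly is drawn?

A: The reactant is `[CH2:3]=[C:9](Cl)[CH2:7][O:5][C:2](=[NH:8])C(F)(F)F` and the product is `[CH2:7]=[C:9](Cl)[CH2:3][NH:8][C:2](=[O:5])C(F)(F)F`. In the reactant, C2 carries the trifluoromethyl group, a double bond to N8 and a single bond to O5. O5 is joined to C7, and C7 is joined to C9. C9 bears the chlorine and a double bond to C3.

B: Which bonds must change?

A: O5-C7 breaks and N8-C3 forms. C2-O5 rises to a double bond and N8-C2 drops to a single bond. C7-C9 rises to a double bond and C9-C3 drops to a single bond.

B: What did that suggest about the position of the saddle point?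

A: The forecaster reasoned that an amide carbon-oxygen double bond replacing an imidate carbon-nitrogen double bond would give a strong driving force. It expected a transition state on the early side for that reason.

B: And the distances at that point?

A: O5-C7 should be stretched modestly, and N8-C3 should still be long.

B: What about the height of the climb?

A: The forecaster argued that the trifluoromethyl group on C2 would withdraw electron density and raise the barrier slightly. It expected the chlorine on C9 to help the bond-breaking side. It guessed a single figure for the barrier with both substituents in view.

B: Then to the calculation. What separates the two ends?

A: First the convention. What follows is electronic energy at ωB97M-V/def2-TZVP on geometries from B3LYP-D3(BJ)/def2-SVP in the gas phase wherever nothing else is named, with each barrier counted from the reactant at its lowest located minimum. The step as a whole comes to a reaction energy of -17.1 kcal/mol in electronic energy between the separate, relaxed molecules of the two sides at ωB97M-V/def2-TZVP//B3LYP-D3(BJ)/def2-SVP in the gas phase.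

B: What does a continuum medium do to the climb?

A: Going from the gas phase to the SMD (solvation model based on density) continuum model of toluene at B3LYP-D3(BJ)/def2-SVP, in electronic energy, lowers the barrier, counted from the reactant at its lowest located minimum, by 2.0 kcal/mol. For the other solvent, going from the gas phase to the SMD (solvation model based on density) continuum model of acetonitrile at B3LYP-D3(BJ)/def2-SVP, in electronic energy, lowers the barrier, counted from the reactant at its lowest located minimum, by 4.1 kcal/mol.

B: And the climb in the gas phase, level by level?

A: The barrier in electronic energy above the reactant at its lowest located minimum in the gas phase, always with the saddle point and the minima on both sides as optimised at B3LYP-D3(BJ)/def2-SVP, comes to 35.0 kcal/mol at B3LYP-D3(BJ)/def2-SVP, 32.5 kcal/mol at B3LYP-D3(BJ)/6-31G(d), 38.6 kcal/mol at PBE0-D3(BJ)/def2-SVP, 39.9 kcal/mol at ωB97X-D/def2-TZVP and 39.2 kcal/mol at ωB97M-V/def2-TZVP. The blind forecast of 28.0 kcal/mol for the barrier in electronic energy above the reactant at its lowest located minimum at ωB97M-V/def2-TZVP//B3LYP-D3(BJ)/def2-SVP in the gas phase was 11.2 kcal/mol too low.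

B: Now the saddle point. What kind of path reaches it?

A: The path runs in one stage, through a chair in which the reacting atoms form a ring of six atoms.

B: The bond that forms?

A: The computed geometry has N8-C3 at 1.44 Å at the product end of the path and N8-C3 at 2.15 Å at the transition state. The forecast of 2.20 Å for N8-C3 was 0.05 Å too long, which counts as a hit.

B: The bond that breaks?

A: Here the optimised structures have O5-C7 at 1.43 Å at the reactant end of the path and O5-C7 at 1.94 Å at the transition state. The forecast of 2.00 Å for O5-C7 was 0.06 Å too long, which counts as a hit. By bond order is meant the Wiberg bond order in the IAO basis, by charge the IAO charge, at B3LYP-D3(BJ)/def2-SVP.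

B: How do the six bonds of the ring stand at the top?

A: The bonds that form and break carry a bond order of 0.34 for N8-C3 at the transition state and a bond order of 0.41 for O5-C7. Around C2 the values are a bond order of 1.38 for C2-O5 and a bond order of 1.55 for N8-C2. Around C9 they are a bond order of 1.38 for C7-C9 and a bond order of 1.48 for C9-C3.

B: And the charges on the four atoms of those two bonds?

A: O5 has a charge of -0.32 e on O5 at the reactant end of the path and a charge of -0.41 e on O5 at the transition state. C7 has a charge of -0.05 e on C7 at the reactant end of the path and a charge of -0.11 e on C7 at the transition state. At the other bond, N8 has a charge of -0.48 e on N8 at the reactant end of the path and a charge of -0.43 e on N8 at the transition state. C3 has a charge of -0.28 e on C3 at the reactant end of the path and a charge of -0.17 e on C3 at the transition state.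

B: What is the progress of each bond, then?

A: N8-C3 stands at 34% of its change in bond order, and O5-C7 stands at 55% of its change in bond order. At the transition state, O5-C7 is further along than N8-C3, and the two forming and breaking bonds have made 45% of their change in bond order on average at the transition state. The blind forecast that the transition state would be early does not hold: the saddle point is central.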